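On the reacting atoms of `FC(F)CC[S@@H+:6][SiH2-:3]`, S6 carries a positive formal charge and three partners: H6, Si3, and a chain of two methylene groups ending in a carbon with two fluorines and one hydrogen. Si3, bonded to S6, carries a negative formal charge and two hydrogens of its own. The product is `FC(F)CC[S:6][SiH3:3]`. The step drawn here, read from left to right, is a shift of a hydrogen from sulfur to silicon in the Lewis adduct of a silylene with a single thiol molecule, the second half of the insertion into the S-H bond, computed in the gas phase. Two bonds change as drawn: Si3-H6 forms and S6-H6 breaks. H6 passes from S6 to Si3. In the product, S6 has two partners, the chain and Si3, and no formal charge. Si3 is also uncharged as drawn, and it holds three hydrogens, the former H6 among them, plus S6. Every barrier is taken from the reactant at its lowest located minimum; the geometries are those optimised in the gas phase, and a solvent model enters by single-point energies on them; every barrier here is an electronic energy at B3LYP-D3(BJ)/def2-SVP. For this step a barrier of 15.1 kcal/mol in the gas phase stands beside one of 17.6 kcal/mol in a conductor-like polarizable continuum model of toluene, and the shift is +2.5 kcal/mol. With 141 steps of this class counted, the same change of medium shifts the barrier by +2.0 kcal/mol in the median, and by +1.5 kcal/mol to +2.4 kcal/mol in eight of ten; this step, itself counted, lies above that span. Where a further step of this class comes in, to get the barrier in the conductor-like model of toluene, add 2.0 kcal/mol to the one in the gas phase, plus or minus 0.5 kcal/mol, the span's greatest distance from the median; the margin is as wide as the shift scatters in the class and says nothing of a model's accuracy. With this step's own numbers the rule reads 15.1 kcal/mol plus 2.0 kcal/mol, or 17.1 kcal/mol, and the calculation in the conductor-like model of toluene has 17.6 kcal/mol, and that leaves 0.5 kcal/mol, inside the margin; with nothing added the gap would be 2.5 kcal/mol; a step past the span's end nearer the median may still be inside the margin, which goes by the longer side.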